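`C[C:8](=[O:4])[O:5][C@:7](C)(C=O)[CH3:3]`

The ring of six atoms in which the bonds change runs H3, C3, C7, O5, C8, O4 in the reaction `C[C:8](=[O:4])[O:5][C@:7](C)(C=O)[CH3:3]>>C[C:8]([OH:4])=[O:5].C[C:7](C=O)=[CH2:3]`. The step drawn here, read from left to right, is an ester pyrolysis (syn elimination of an acid from a carboxylic or carbonic ester). The reactant `C[C:8](=[O:4])[O:5][C:7](C)([CH3:3])C=O` is an acetate ester whose alkyl carbon C7 is quaternary: it holds the ester oxygen O5, the methyl carbon C3, a second methyl group and a formyl group. C8 is the carbonyl carbon of the acetate, with O4 as its carbonyl oxygen and a methyl group as its remaining substituent. The product side holds two molecules: acetic acid `C[C:8](=[O:5])[OH:4]` and methacrolein `[CH2:3]=[C:7](C)C=O`, an unsaturated aldehyde. New on the product side is H3-O4; H3-C3 and C7-O5 are gone. C3-C7 rises to a double bond, with C3 as its methylene end. O5-C8 rises to a double bond and C8-O4 drops to a single bond. O4 is the hydroxyl oxygen of the acid and O5 its carbonyl oxygen. At the transition state the formyl group on C7 is s-cis: its oxygen lies on the same side of its bond to C7 as the forming double bond C3-C7. A reaction energy here is the product side's energy less the reactant side's, taken between the separate, relaxed molecules of the two sides; the class is one in which one molecule becomes two; the level is B3LYP-D3(BJ)/def2-SVP in the gas phase, for geometries and harmonic frequencies too. In electronic energy the reaction energy is 16.4 kcal/mol, with zero-point energy 14.4 kcal/mol: this step's correction comes to -2.0 kcal/mol. Every vibration keeps some energy even at absolute zero, its zero-point energy; one molecule ends as two, so some vibrations have turned into free motion, and the product side holds less zero-point energy. Taking every class together, over 8,144 computed steps in which one molecule becomes two, none larger than 24 non-hydrogen atoms, the median of the corrections is -3.8 kcal/mol and four in five fall between -5.0 kcal/mol and -2.4 kcal/mol; so a step of no known class is estimated by its electronic reaction energy less 3.8 kcal/mol, with 1.4 kcal/mol as the margin. -3.0 kcal/mol is the median correction of 226 counted steps of this one class; four in five of them lie from -3.5 kcal/mol to -2.4 kcal/mol; this step's own correction lies over that range. The finer rule puts the reaction energy with zero-point energy of a further step of the class at its electronic reaction energy less 3.0 kcal/mol, margin 0.6 kcal/mol (how far that range reaches from its median); both margins are on the correction between the two kinds of energy, neither on the level's own error. The coarser rule, worked on this step, gives 12.6 kcal/mol where the calculation has 14.4 kcal/mol: 1.8 kcal/mol apart, outside the coarser rule's margin of 1.4 kcal/mol. By the class's rule the estimate is 16.4 kcal/mol less 3.0 kcal/mol, or 13.4 kcal/mol: a gap of 1.0 kcal/mol to the computed 14.4 kcal/mol, outside that rule's margin of 0.6 kcal/mol; the nearer estimate is the class's.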